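The methoxymethyl member: `COC[C:9]1=[CH:5][C:6](=O)[C@H:8]1[Si](C)(C)C>>COC/[C:9]([CH:5]=[C:6]=O)=[CH:8]/[Si](C)(C)C`. The fluoro member: `C[Si](C)(C)[C@H:8]1[C:6](=O)[CH:5]=[C:9]1F>>C[Si](C)(C)/[CH:8]=[C:9](/F)[CH:5]=[C:6]=O`.

Taken from left to right as drawn, the one reaction is an electrocyclic ring opening of a cyclobutenone to a vinylketene and so is the other.

Same in both: the left-hand side is a four-membered ring ketone carrying a trimethylsilyl group, and the right-hand side is an open chain with a ketene at one end and the trimethylsilyl group at the other. Going round the ring: C9, C5, C6, C8, with the ketone oxygen on C6 and the trimethylsilyl group on C8. The chain on the right runs C8, C9, C5, C6, with that oxygen on the C6 end.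

Now the bonds, once for both members. C6-C8 breaks, and no new pair of atoms is joined. C6-C5 rises to a double bond, so C6 now carries two double bonds, one to C5 and one to oxygen. C9-C8 rises to a double bond. C5-C9 drops to a single bond.

The one changed group sits on C9 on both sides: the methoxymethyl member has a methoxymethyl group there, joined through its methylene carbon, and the fluoro member has a fluorine atom. C9 is an atom whose bonds change: it is an end of both C5-C9 and C9-C8. C9 is also the neighbour of C8, one end of the broken bond, and C5 stands between it and C6.

Right-hand side less left-hand side, taken between the reactant and the product, each at its lowest located minimum: that is either member's reaction energy; lower means more negative or less positive, and a lower member is named only where the two differ by more than 1.0 kcal/mol; the reaction energies compared are electronic ones, from the single level B3LYP-D3(BJ)/def2-SVP; in the solvent model no structure is relaxed again: reactants and products stand as optimised in the gas phase.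

In the gas phase the reaction energy of the methoxymethyl member is -3.9 kcal/mol and that of the fluoro member -4.6 kcal/mol; the two differ by 0.7 kcal/mol: too close to call.

In a conductor-like polarizable continuum model of acetonitrile, -2.1 kcal/mol is computed as the reaction energy of the methoxymethyl member, -3.4 kcal/mol as that of the fluoro member; the difference comes to 1.3 kcal/mol, and the lower value belongs to the fluoro member.

The difference, the fluoro member's reaction energy less the methoxymethyl member's, is itself a reaction energy: that of a formal exchange, the fluoro member's reaction run forwards and the methoxymethyl member's run backwards.

Between the gas phase and the conductor-like model of acetonitrile the shifts in reaction energy are +1.8 kcal/mol for the methoxymethyl member, +1.2 kcal/mol for the fluoro member: the difference goes from -0.7 kcal/mol to -1.3 kcal/mol, a change of 0.6 kcal/mol.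

In this class, where 275 pairs of 256 reactions are counted, by size, reaction energies shift by 1.8 kcal/mol in the median and differences change by 0.5 kcal/mol; eight in ten differences change by no more than 1.0 kcal/mol; 198 pairs can be ranked in the gas phase, and in the conductor-like model of acetonitrile the ranking is unchanged in 184, reversed in none and lost, as too close, in 14; this pair was itself counted.

Looking ahead to the next pair of this class, no correction is applied: the difference in the gas phase is taken over in the conductor-like model of acetonitrile, and eight times out of ten that misses by 1.0 kcal/mol or less; of the 198 ranked pairs the ranking survives in 184; one reaction energy alone shifts by 1.8 kcal/mol in the median, at least double the 0.5 kcal/mol of a difference; agreement between the two settings is counted; the accuracy of the continuum model is a separate matter.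

For this pair the rule is off by 0.6 kcal/mol, a miss within the 1.0 kcal/mol that covers eight pairs in ten; the call is too close in the gas phase; in the conductor-like model of acetonitrile the lower reaction energy belongs to the fluoro member.

How often such an estimate holds was counted on some computed cases of the class; for further cases it may hold less often.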